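Let us start with what stands on the board. The reactant is `C/C=C(\N)CC(O)C=O`, with labels `C/[CH:7]=[C:2](\N)C[CH:9](O)[CH:5]=O`. C7 is the outer carbon of the alkene and carries a methyl group and a hydrogen. C2 is the inner alkene carbon and carries the amino group. A methylene group links C2 to C9. On C9 sit a hydroxyl group and the formyl carbon C5. The product is `C[CH:7]([CH:5]=O)[C:2]1(N)C[CH:9]1O`. Comparing the two drawings, we read the changes off directly. C9-C2 forms, and with the methylene carbon in between that closes a three-membered ring. C5-C7 forms, which places the formyl group on C7. C9-C5 breaks. The four reacting atoms C2, C7, C5 and C9 make up a four-membered ring at the transition state.

What would one expect from the drawings alone? The forecaster reasoned that the amino group on C2 pushes electron density onto C7. It reasoned that the aldehyde carbon C5 should be the natural partner for that carbon, so the link from C7 to C5 was expected to start the sequence. The forecaster thought that C9 would move over to C2 only once that polarization had developed, and it pictured the release of the formyl group and the ring closure as a second stage past the same saddle. The forecaster argued that an unstabilized separation of charge and the cleavage of a carbon-carbon bond should make the climb costly. It reasoned that the product would be poorly stabilized, so the saddle point should lie toward the product side.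

Now we walk the path. Two conventions before any number: energies are given in electronic energy at B3LYP-D3(BJ)/def2-SVP in the gas phase, unless something else is named, and a barrier is counted from the minimum at the reactant end of the path, and bond orders are Wiberg bond orders in the IAO basis.

We look at the start of the stretch and ask how the formyl carbon stands between its old partner and its new one: at 1% of the stretch of the path in which the bonds change the electronic energy at B3LYP-D3(BJ)/def2-SVP in the gas phase is 13.5 kcal/mol above the minimum at the reactant end of the path, with C9-C2 at 2.35 Å (bond order 0.01), C5-C7 at 2.37 Å (0.12), C9-C5 at 1.57 Å (0.92).

Next we go to the middle of the stretch and ask the same three bonds where they stand: at 51% of that stretch the energy is 50.8 kcal/mol, with C9-C2 at 2.14 Å (bond order 0.15), C5-C7 at 1.62 Å (0.81), C9-C5 at 2.01 Å (0.55).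

Where is the saddle point relative to that point? The calculation says that the transition state comes at 54% of the stretch of the path in which the bonds change. On its position: the blind forecast that the transition state would be late does not hold: judged by how far the bond changes have come, the transition state is central.

How do the bonds share the work at the top? There, C5-C7 is further along than C9-C2 at the transition state, and at the transition state, C5-C7 is further along than C9-C5. For the midpoints of the individual changes, C5-C7 reaches half of its change at 30% of the stretch of the path in which the bonds change, C9-C5 reaches half of its change at 54% of that stretch, and C9-C2 reaches half of its change at 71% of that stretch. On the sequence: the blind forecast that C5-C7 would change before C9-C2 along the path holds: along the path C5-C7 changes before C9-C2. On the profile of the path: the forecast that the path would run in two stages does not hold: the path has a single stage.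

What remains is the height of the saddle. For the path we have just walked the calculation gives a 51.1 kcal/mol barrier in electronic energy above the minimum at the reactant end of the path at B3LYP-D3(BJ)/def2-SVP in the gas phase. On the same geometries it gives a 53.3 kcal/mol barrier in electronic energy above the minimum at the reactant end of the path at ωB97M-V/def2-TZVP//B3LYP-D3(BJ)/def2-SVP in the gas phase. On the height: the blind forecast of 38.0 kcal/mol for the barrier in electronic energy above the minimum at the reactant end of the path at B3LYP-D3(BJ)/def2-SVP in the gas phase came out 13.1 kcal/mol too low.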